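In `c1ccc([C:3]#[N+:8][S-:9])cc1.C1COC([C:6]#[CH:2])O1>>c1ccc(-[c:3]2[n:8][s:9][cH:2][c:6]2C2OCCO2)cc1`, a phenyl ring sits on C3 and a dioxolane ring on C6, while C2 carries only its hydrogen. C3 is triply bonded to N8, which bears the formal positive charge, and S9 next to it bears the formal negative one. Two bonds must form: C3-C6 and S9-C2. The product holds a new five-membered ring with one nitrogen and one sulfur.

The step drawn here, read from left to right, is a 1,3-dipolar cycloaddition of a nitrile sulfide to an alkyne.

How high should the climb be? The forecaster reasoned that a soft, reactive dipole would add easily to a terminal alkyne. It mistakenly thought that the dipole stood near the geometry it needed, whereas a nitrile sulfide is linear and must bend to add. And where should the step lead? The forecaster expected a downhill step because two pi bonds would become two sigma bonds. It argued that an unstable dipole would be discharged and that an aromatic ring would form.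

What does the calculation give for the climb? Unless something else is named, barriers are counted from the complex of the two partners and given in electronic energy, in the gas phase, at ωB97M-V/def2-TZVP//B3LYP-D3(BJ)/def2-SVP. The saddle point stands at a barrier of 17.3 kcal/mol in electronic energy above the complex of the two partners at ωB97M-V/def2-TZVP//B3LYP-D3(BJ)/def2-SVP in the gas phase. The blind forecast of 12.0 kcal/mol for the barrier in electronic energy above the complex of the two partners at ωB97M-V/def2-TZVP//B3LYP-D3(BJ)/def2-SVP in the gas phase proved 5.3 kcal/mol too low.

What becomes of that number when the kind of energy changes? Zero-point energy brings a barrier of 17.2 kcal/mol in electronic energy with zero-point energy above the complex of the two partners at ωB97M-V/def2-TZVP//B3LYP-D3(BJ)/def2-SVP in the gas phase. At B3LYP-D3(BJ)/def2-SVP in the gas phase, electronic energy with zero-point energy in place of electronic energy moves the barrier, counted from the complex of the two partners, by 0.1 kcal/mol: the two values count as about the same.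

The enthalpy of activation is the enthalpy of the saddle point minus that of the minimum it starts from. The calculation places a barrier of 16.4 kcal/mol in enthalpy above the complex of the two partners at ωB97M-V/def2-TZVP//B3LYP-D3(BJ)/def2-SVP in the gas phase. At B3LYP-D3(BJ)/def2-SVP in the gas phase, enthalpy in place of electronic energy moves the barrier, counted from the complex of the two partners, by 0.9 kcal/mol: the two values count as about the same.

Next comes a barrier of 19.2 kcal/mol in free energy (harmonic, 1 atm) above the complex of the two partners at ωB97M-V/def2-TZVP//B3LYP-D3(BJ)/def2-SVP in the gas phase. At B3LYP-D3(BJ)/def2-SVP in the gas phase, free energy (harmonic, 1 atm) in place of electronic energy raises the barrier, counted from the complex of the two partners, by 1.9 kcal/mol. The treatment of the low modes brings a barrier of 18.3 kcal/mol in free energy (low modes after Grimme, 1 atm) above the complex of the two partners at ωB97M-V/def2-TZVP//B3LYP-D3(BJ)/def2-SVP in the gas phase. At B3LYP-D3(BJ)/def2-SVP in the gas phase, free energy (low modes after Grimme, 1 atm) in place of electronic energy moves the barrier, counted from the complex of the two partners, by 1.0 kcal/mol: the two values count as about the same. The standard state comes last, with a barrier of 19.2 kcal/mol in free energy (harmonic, 1 M) above the complex of the two partners at ωB97M-V/def2-TZVP//B3LYP-D3(BJ)/def2-SVP in the gas phase and a barrier of 18.3 kcal/mol in free energy (low modes after Grimme, 1 M) above the complex of the two partners at ωB97M-V/def2-TZVP//B3LYP-D3(BJ)/def2-SVP in the gas phase.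

And what do other levels give on the same geometries? With the saddle point and the minima on both sides kept as optimised at B3LYP-D3(BJ)/def2-SVP, the barrier in electronic energy above the complex of the two partners in the gas phase comes to 15.2 kcal/mol at B3LYP-D3(BJ)/def2-SVP, 14.9 kcal/mol at B3LYP-D3(BJ)/6-31G(d), 14.3 kcal/mol at PBE0-D3(BJ)/def2-SVP and 17.3 kcal/mol at ωB97M-V/def2-TZVP. For the basis set, from B3LYP-D3(BJ)/def2-SVP to B3LYP-D3(BJ)/6-31G(d)//B3LYP-D3(BJ)/def2-SVP the barrier, counted from the complex of the two partners, moves by 0.3 kcal/mol: the two values count as about the same; both barriers are in electronic energy in the gas phase. For the functional, from B3LYP-D3(BJ)/def2-SVP to PBE0-D3(BJ)/def2-SVP//B3LYP-D3(BJ)/def2-SVP the barrier, counted from the complex of the two partners, moves by 0.9 kcal/mol: the two values count as about the same; both barriers are in electronic energy in the gas phase.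

Where does the step lead? The path ends with a reaction energy of -73.1 kcal/mol in electronic energy between the minima at the two ends of the path at B3LYP-D3(BJ)/def2-SVP in the gas phase. The calculation closes on a reaction energy of -81.1 kcal/mol in electronic energy between the minima at the two ends of the path at ωB97M-V/def2-TZVP//B3LYP-D3(BJ)/def2-SVP in the gas phase. The blind forecast of -78.0 kcal/mol for the reaction energy in electronic energy between the minima at the two ends of the path at ωB97M-V/def2-TZVP//B3LYP-D3(BJ)/def2-SVP in the gas phase proved 3.1 kcal/mol too high.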